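A: Start with the groups on the reacting atoms in `CC(=O)N(C)[C@@]1(C)C[C@@H:1]2[CH:9]=[CH:7][C@H:2]1[C:8](=O)[O:3]2>>O=[C:8]=[O:3].CC(=O)N(C)[C@@]1(C)C[CH:1]=[CH:9][CH:7]=[CH:2]1`. C2 is a bridgehead: it carries one hydrogen, the carbonyl carbon C8, the alkene carbon C7 and a quaternary ring carbon.

B: What stands on that quaternary carbon?

A: A methyl group and the nitrogen of a tertiary amide, and that nitrogen bears an acetyl group and a further methyl group.

B: And the other bridgehead?

A: C1 carries one hydrogen, the ring oxygen O3, the alkene carbon C9 and a methylene group. That methylene group links C1 to the quaternary carbon.

B: So three bridges span C1 and C2?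

A: Yes. One is the lactone bridge of O3 and C8, one is the pair C9 and C7, and one is the methylene group with the quaternary carbon.

B: What does the product side ask of those atoms?

A: The lactone bridge leaves as carbon dioxide. C2-C8 and C1-O3 break, and O3-C8 rises to a double bond. The carbonyl oxygen on C8 stays there and becomes the other oxygen of carbon dioxide.

B: And the carbon ring that remains?

A: It has six members in the reactant and six in `CC(=O)N(C)[C@]1(C)[CH:2]=[CH:7][CH:9]=[CH:1]C1`. C2-C7 and C9-C1 rise to double bonds and C7-C9 drops to a single bond, so the ring ends up as a conjugated diene.

B: Does the amide group take part?

A: None of its bonds changes, and it stays on the quaternary carbon beside the methyl group.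

B: How high is the barrier to all this?

A: Energies are electronic, at B3LYP-D3(BJ)/def2-SVP; the barrier is counted from the minimum at the reactant end of the path; each number in a solvent rests on single points at the gas-phase geometries and is set against the gas phase; 0.5 kcal/mol or less counts as about the same. For the loss of carbon dioxide from `CC(=O)N(C)[C@@]1(C)C[C@@H]2C=C[C@H]1C(=O)O2`, the calculation finds a barrier of 30.7 kcal/mol in the gas phase.

B: With the conductor-like model, acetonitrile lowers the barrier by 1.8 kcal/mol; toluene lowers it by 0.9 kcal/mol.

A: With SMD, acetonitrile lowers the barrier by 1.5 kcal/mol; toluene lowers it by 0.7 kcal/mol.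

B: The conductor-like model and SMD lie within 0.5 kcal/mol of each other in the barrier, for each solvent.

A: Charges are IAO charges.

B: The labelled atoms are the bridgehead carbons C1 and C2, the alkene carbons C7 and C9, the carbonyl carbon C8 and the ring oxygen O3; at them C2-C8 and C1-O3 break, C2-C7, C9-C1 and O3-C8 rise to double bonds, and C7-C9 drops to a single bond.

A: Signs aside, the labelled atoms bear about as much charge at the transition state as at the reactant end of the path. Take 100 steps computed alike whose labelled atoms bear about as much charge, signs aside, at the transition state: acetonitrile in the conductor-like model lowers the barrier in 47 of them, leaves it about the same in 35 and raises it in 18; this step is among the 47 with the lower barrier; in SMD acetonitrile lowers this step's barrier.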